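`CC(=O)OCC[c:5]1[n:3][n:1][n:9](C)[n:6]1>>CC(=O)OCC[C:5]#[N+:6][N-:9]C.[N:3]#[N:1]`

`CCCC[c:5]1[n:3][n:1][n:9](C)[n:6]1>>CCCC[C:5]#[N+:6][N-:9]C.[N:3]#[N:1]`

Taken from left to right as drawn, each of the two reactions is a loss of dinitrogen from a 2-substituted tetrazole to a nitrile imine.

A single change separates the two structures: the acetoxymethyl member carries an acetoxymethyl group where the propyl member carries a propyl group. The left-hand side of each reaction is one molecule, a tetrazole with a five-membered ring of one carbon and four nitrogen atoms. In ring order, its atoms are C5, N3, N1, N9 and N6. The right-hand side holds two molecules. One is a nitrile imine, an open chain of C5, N6 and N9 with a positive formal charge on N6 and a negative formal charge on N9. The other is dinitrogen, made up of N1 and N3. In both members, C5-N3 and N9-N1 break, and the ring is gone. C5-N6 and N1-N3, both ring bonds on the left-hand side, are drawn as triple bonds on the right-hand side. The changed group stands on none of the atoms whose bonds change. It is attached to a methylene group, and that methylene group is attached to C5, on the left-hand side and on the right-hand side alike.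

Both reaction energies are defined alike: the difference between the separate, relaxed molecules of the two sides, with the left-hand side subtracted; the four reaction energies are electronic energies, computed for the gas phase; the structures of reactants and products were optimised once, at B3LYP-D3(BJ)/def2-SVP, and both levels use them; lower means more negative or less positive, and a lower member is named only where the two differ by more than 1.0 kcal/mol.

The acetoxymethyl member's reaction energy at B3LYP/def2-SVP amounts to 23.4 kcal/mol, the propyl member's to 24.2 kcal/mol, 0.8 kcal/mol from each other: no lower member is named.

At B3LYP-D3(BJ)/def2-SVP the reaction energy of the acetoxymethyl member is 26.2 kcal/mol and that of the propyl member 27.4 kcal/mol; the two differ by 1.2 kcal/mol, with the acetoxymethyl member the lower.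

The difference, the propyl member's reaction energy less the acetoxymethyl member's, is what a formal exchange would cost or give: the propyl member's reaction forwards together with the acetoxymethyl member's backwards.

The step from B3LYP/def2-SVP to B3LYP-D3(BJ)/def2-SVP changes the reaction energy of the acetoxymethyl member by +2.8 kcal/mol and that of the propyl member by +3.2 kcal/mol; that takes the difference from +0.8 kcal/mol to +1.2 kcal/mol: a change of 0.4 kcal/mol.

For 46 counted pairs from 46 reactions of the class, signs aside, the median is 3.2 kcal/mol for a reaction energy's shift and 0.3 kcal/mol for a difference's change, and 1.1 kcal/mol bounds the change in eight pairs out of ten; a lower member can be named at B3LYP/def2-SVP in 26 pairs: at B3LYP-D3(BJ)/def2-SVP the same member is lower in 24, the other in none, and the call is too close in 2; this pair is one of the pairs counted for the class.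

Looking ahead to the next pair of this class, the difference at B3LYP-D3(BJ)/def2-SVP can be put equal to the one at B3LYP/def2-SVP, a rule that is off by 1.1 kcal/mol or less eight times out of ten; the lower member stays the lower in 24 of 26 pairs that can be ranked; single reaction energies are shifted at least twice as much, 3.2 kcal/mol against 0.3 kcal/mol in the median; the counts compare one setting with the other and give no verdict on either level.

In this pair the difference changes by 0.4 kcal/mol, within the rule's 1.1 kcal/mol; the call is too close at B3LYP/def2-SVP; at B3LYP-D3(BJ)/def2-SVP the lower reaction energy belongs to the acetoxymethyl member.

How often such an estimate holds was counted on some computed cases of the class; for further cases it may hold less often.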